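Notes on this step. Reactant end: two separate molecules, as drawn on the left of the arrow in `O=C1CC[N+:1](=[CH2:8])[N-:2]1.CO[C:7]#[CH:3]>>CO[C:7]1=[CH:3][CH2:8][N:1]2CCC(=O)[N:2]21`.

The step drawn here, read from left to right, is a 1,3-dipolar cycloaddition of an azomethine imine to an alkyne.

Left partner: a five-membered ring made of the carbonyl carbon, two methylene carbons, N1 and N2. N1 carries the positive charge and has a double bond out of the ring to the methylene carbon C8. N2 carries the negative charge and is bonded to the carbonyl carbon. Right partner: an alkyne, with a methoxy group on C7 and a hydrogen on C3.

Now the right side of the arrow. Two bonds form: C8-C3 and N2-C7. They close a second five-membered ring, made of N1, C8, C3, C7 and N2, and this ring shares N1 and N2 with the old one. C8-N1 drops to a single bond. C3-C7 is drawn triple on the left and double on the right, with the methoxy group still on C7. The formal charges on N1 and N2 are gone in the product.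

Conventions for these notes: energies are given in electronic energy at B3LYP-D3(BJ)/def2-SVP in the gas phase and a barrier is counted from the complex of the two partners, unless something else is named. For the bonds, by bond order is meant the Wiberg bond order in the IAO basis.

The atoms to watch are C8 with C3 and N2 with C7: 1% of the way along the stretch of the path in which the bonds change, the electronic energy at B3LYP-D3(BJ)/def2-SVP in the gas phase lies 5.7 kcal/mol above the complex of the two partners; C8-C3 measures 2.61 Å (bond order 0.07), N2-C7 measures 2.76 Å (0.04).

Where on this stretch does the transition state lie? The transition state lies at 28% of the stretch of the path in which the bonds change.

How high is that saddle point? The calculation gives an 11.3 kcal/mol barrier at B3LYP-D3(BJ)/def2-SVP in the gas phase, in electronic energy, above the complex of the two partners. Beside it stands a 15.3 kcal/mol barrier at ωB97M-V/def2-TZVP//B3LYP-D3(BJ)/def2-SVP in the gas phase, in electronic energy, above the complex of the two partners.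

Back to the atoms at that same place, C8 with C3 and N2 with C7: 28% of the way along the stretch of the path in which the bonds change, the electronic energy at B3LYP-D3(BJ)/def2-SVP in the gas phase lies 11.3 kcal/mol above the complex of the two partners; C8-C3 measures 2.14 Å (bond order 0.35), N2-C7 measures 2.53 Å (0.16).

The point at 28% of that stretch is not the path's end: its energy stands 68.0 kcal/mol above the minimum at the product end of the path. The step has a -56.7 kcal/mol reaction energy at B3LYP-D3(BJ)/def2-SVP in the gas phase, in electronic energy, between the minima at the two ends of the path.

Which of the two new bonds, C8-C3 or N2-C7, has come further at the transition state? At the transition state, N2-C7 is less advanced than C8-C3.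

And how far have the bond changes come there, counted over all of them? Judged by how far the bond changes have come at the transition state, 25% on average (under 40% early, over 60% late), the transition state is early; the per cent of the stretch says where it lies on the way, which is another measure.

Do C8-C3 and N2-C7 change together or one after the other? Along the path C8-C3 changes before N2-C7.

By what share of the stretch has each of the two made half of its change? C8-C3 has made half of its change by 37% of the stretch of the path in which the bonds change, and N2-C7 has made half of its change by 65% of that stretch.

For the record of the overall profile, the path has a single stage.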